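Look at the two reactants as a forecaster would, with nothing but the drawings. The forecaster thought at once of an insertion: the allene double bond of `C=[C:5]=[C:1](C)N` would push itself into a carbon-oxygen bond of `C[O:2][CH3:9]`.

You can read the bookkeeping off the structures yourself. In the reactants C9 is a methyl carbon bonded to O2, and C1 bears a methyl group and an amino group next to the central allene carbon C5. In the product `C=[C:5]([CH3:9])[C@@:1](C)(N)[O:2]C` C9 sits on C5 and O2 sits on C1. So C9-C5 forms, O2-C1 forms and C9-O2 breaks. The reacting atoms C1, O2, C9 and C5 make a ring of four atoms at the transition state.

What did the forecaster make of that ring? The forecaster reasoned that a four-centre addition which cleaves an unactivated sigma bond should be electronically unfavourable. It reasoned that the methyl group would have to shift from the front side, away from a poor leaving group, and that this should be costly. The forecaster argued that the amino group would donate toward C1, and that this should steady positive character there and give C5 nucleophilic character. Such help was expected to take something off the barrier, but the forecaster thought that the barrier would stay very high.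

And the geometry? The forecaster pictured the migrating methyl group sitting between its two partners, with both partial bonds expected to be strongly stretched. The breaking bond should be well beyond a normal single bond, and the forecaster judged that the new carbon-carbon bond would be only partly developed. From that mix of a stretched old bond and a partly made new one, the forecaster concluded that the transition state would be central.

Now you turn from the drawings to the calculation.

The RGD1 data set reports no path followed from this saddle point at a DFT level; it assigned the saddle point to this reaction with a trained classifier. The saddle point and the energies are the set's: electronic energies at B3LYP-D3/TZVP in the gas phase, each side as the set optimised it, each molecule on its own. Ours, at B3LYP-D3(BJ)/def2-SVP on the set's geometries, are the bond orders (Wiberg, IAO basis) and the IAO charges.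

Take the methyl carbon and its new partner. The optimised saddle point has a C9-C5 distance of 2.16 Å at the transition state. For this length, the forecast of 2.20 Å for C9-C5 came out 0.04 Å too long, which counts as a hit.

What about the bond that the methyl group gives up? The same structure shows a C9-O2 distance of 1.97 Å. The forecast of 2.00 Å for C9-O2 came out 0.03 Å too long, which counts as a hit.

The fourth side of the ring is the oxygen contact to C1, and here you find an O2-C1 distance of 2.15 Å. The bond orders give you C9-C5 with a bond order of 0.45, C9-O2 with a bond order of 0.47 and O2-C1 with a bond order of 0.25. Across the ring stands C1-C5 with a bond order of 1.30.

How far has each bond come? On the two bonds at the methyl carbon: C9-C5 has made 43% of its change in bond order, and C9-O2 has made 52% of its change in bond order. For the oxygen's new bond, O2-C1 has made 28% of its change in bond order. Comparing the two bonds at oxygen, at the transition state, O2-C1 is less advanced than C9-O2. Averaged, the three forming and breaking bonds have made 41% of their change in bond order on average at the transition state, with a synchronicity of 0.84 at the transition state. As to where the saddle point lies between the two sides, the blind forecast that the transition state would be central holds: the saddle point is central.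

Last, the energies. Between reactants and product the calculation finds a reaction energy of -35.5 kcal/mol. For the way back you have a 106.5 kcal/mol reverse barrier above the product. How high is the forward climb? It comes out as a barrier above the separate reactants that comes to 71.0 kcal/mol. Against that number, the blind forecast of 75.0 kcal/mol for the barrier came out 4.0 kcal/mol too high.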